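`Cl[C:4]#[N+:1][O-:7].CC(C)(C)/[CH:9]=[CH:3]/[N+](=O)[O-]`

Two bonds have to be made and none has to be broken: C4-C3 forms at one end of the new ring, and O7-C9 forms at the other. In the same step, C4-N1 drops to a double bond and C3-C9 drops to a single bond. The three-atom component is `Cl[C:4]#[N+:1][O-:7]`, an unbranched chain of C4, N1 and O7. C4 is triply bonded to N1 and carries one chlorine atom and no hydrogen. N1 is singly bonded to O7, with a formal positive charge on N1 and a formal negative charge on O7. The two-atom component is `CC(C)(C)/[CH:9]=[CH:3]/[N+](=O)[O-]`, in which C9 and C3 are joined by a double bond and each bears one hydrogen. C9 carries a tert-butyl group, a quaternary carbon with three methyl groups. C3 carries a nitro group, attached through its nitrogen. These two groups stand trans across the double bond as drawn. Each reacting carbon of this molecule therefore has one hydrogen and one substituent. The product is `CC(C)(C)[C@H:9]1[O:7][N:1]=[C:4](Cl)[C@@H:3]1[N+](=O)[O-]`, an isoxazoline with a ring of five atoms: O7, N1, C4, C3 and C9, with C9 joined back to O7. The ring holds one double bond, between N1 and C4, and N1 and O7 carry no formal charge in it. The chlorine remains on C4. The nitro group remains on C3, the ring carbon between C4 and C9, and so stands next to the chlorine-bearing carbon. The tert-butyl group remains on C9, the ring carbon bonded to O7. Both C3 and C9 are stereocentres as drawn, and each keeps its hydrogen. This reaction's class has a card, which rests on 37 reactions of our own computing; each is, as drawn, a 1,3-dipolar cycloaddition of a nitrile oxide to an alkene, and has a path that joins its two ends; all of them pair a nitrile oxide with an (E)-1,2-disubstituted alkene, come from parent structures in which the group on the nitrile oxide's carbon and the (E) group on the beta carbon of the nitroalkene are varied, and have 13 to 16 non-hydrogen atoms in all. A barrier counts from the separated molecules; all energies are electronic, at ωB97M-V/def2-TZVP//B3LYP-D3(BJ)/def2-SVP in the gas phase. Eight of ten barriers of the card lie between 8.7 kcal/mol and 14.1 kcal/mol; the median is 11.5 kcal/mol. As an estimate for a member left out, the median of the others has a mean absolute error of 1.8 kcal/mol; for 65% of the members it lies within two kcal/mol. Left out in its turn, this reaction is given 11.5 kcal/mol. Calculated, the barrier is 7.8 kcal/mol. This barrier lies under the lower end of the span in which eight of ten of the card's barriers lie. At 3.7 kcal/mol too high, the estimate's miss is larger than the card's mean error of 1.8 kcal/mol. At the saddle point, C4-C3: between 2.10 Å and 2.23 Å in eight of ten of the card's reactions, 2.18 Å by the card's estimate, 2.28 Å in the calculation; O7-C9: between 2.22 Å and 2.42 Å in eight of ten of the card's reactions, 2.31 Å by the card's estimate, 2.33 Å in the calculation. Judged by how far the bond changes have come, the transition state is early.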